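When the diene `[CH2:7]=[CH:8]/[CH:9]=[CH:5]/C#N` meets the thioketone `[S:2]=[C:4](c1ccccc1)c1ccccc1`, which terminus of the diene ends up bonded to sulfur?

The diene is a chain of four carbons. C5 carries the cyano group and is joined to C9 by a double bond; C9 is joined to C8 by a single bond; C8 is doubly bonded to C7, a methylene end. The thioketone has one central carbon, C4, which bears two phenyl rings and is doubly bonded to S2. Each reacting unit has two ends, so two ways of joining them can be drawn.

One way is `N#C/[CH:5]=[CH:9]/[CH:8]=[CH2:7].c1ccc([C:4](c2ccccc2)=[S:2])cc1>>N#C[C@@H:5]1[CH:9]=[CH:8][CH2:7][C:4](c2ccccc2)(c2ccccc2)[S:2]1`: here C7-C4 forms and C5-S2 forms, which places sulfur on the carbon with the cyano group. The other way is `N#C/[CH:5]=[CH:9]/[CH:8]=[CH2:7].c1ccc([C:4](c2ccccc2)=[S:2])cc1>>N#C[C@@H:5]1[CH:9]=[CH:8][CH2:7][S:2][C:4]1(c1ccccc1)c1ccccc1`: here C5-C4 forms and C7-S2 forms, which places sulfur on the methylene end and joins the carbon with the two phenyl rings directly to the carbon with the cyano group. From here on, these are the path with sulfur at C5 and the path with sulfur at C7.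

Each product holds a new six-membered ring with one sulfur atom and one carbon-carbon double bond. As drawn, on both paths C8-C9 rises to a double bond, C7-C8 drops to a single bond, C5-C9 drops to a single bond, and C4-S2 drops to a single bond. The paths part in which atom of the pair C4 and S2 goes to which terminus.

Three questions stand open. How far has each new bond come at each transition state? How high is each barrier? And in what do the two transition states differ?

How far a bond has come is a matter of bond order, and here the bond orders are of Wiberg's kind, in the IAO basis, at B3LYP-D3(BJ)/def2-SVP. Take the path with sulfur at C5, whose new bonds are C7-C4 and C5-S2. C7-C4 has covered 38% of the way to its product bond order at the transition state of the sulfur at more substituted end path. C5-S2 has covered 43% of the way to its product bond order. For the pair, the two forming bonds have made 40% of their change in bond order on average.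

Now take the path with sulfur at C7, whose new bonds are C5-C4 and C7-S2. C5-C4 has covered 18% of the way to its product bond order at the transition state of the sulfur at less substituted end path. C7-S2 has covered 65% of the way to its product bond order. For the pair, the two forming bonds have made 41% of their change in bond order on average.

With both transition states in view, the energies come next. For these, the setting, unless another is named: electronic energy, ωB97M-V/def2-TZVP//B3LYP-D3(BJ)/def2-SVP, the gas phase, with a barrier measured from the separated molecules. Across the fork, from the sulfur at less substituted end path to the sulfur at more substituted end path the barrier in electronic energy above the separated molecules at ωB97M-V/def2-TZVP//B3LYP-D3(BJ)/def2-SVP in the gas phase goes up by 5.4 kcal/mol, from 12.7 kcal/mol to 18.1 kcal/mol. The sulfur at less substituted end path is favoured over the sulfur at more substituted end path, of the paths computed.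

What separates the two transition states? A good start is the overall progress of bond making: the mean share of their change in bond order that the two forming bonds have made at the transition state of the sulfur at less substituted end path, 41%, and that at the transition state of the sulfur at more substituted end path, 40%, are about the same. The next question concerns the balance between the two new bonds on each path. The synchronicity at the transition state of the sulfur at less substituted end path, 0.43, is smaller than that at the transition state of the sulfur at more substituted end path, 0.93. Within the path with sulfur at C7, the two new bonds can be compared directly: C7-S2 is further along than C5-C4 at the transition state of the sulfur at less substituted end path. As for position along the path, the transition state is central in both paths.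

The products differ in their connections as well: S2 sits beside C5 in one ring and beside C7 in the other. For these two rings, the reaction energy in electronic energy between the separate, relaxed molecules of the two sides at ωB97M-V/def2-TZVP//B3LYP-D3(BJ)/def2-SVP in the gas phase on the sulfur at more substituted end path, -30.6 kcal/mol, is higher than that on the sulfur at less substituted end path, -32.0 kcal/mol. A final comparison returns to the barriers: the barrier in electronic energy above the separated molecules at B3LYP-D3(BJ)/def2-SVP in the gas phase on the sulfur at less substituted end path, 4.1 kcal/mol, is lower than that on the sulfur at more substituted end path, 12.2 kcal/mol.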